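Notes to self, azide plus cyclopropene. Start at the reactant end, where nothing has changed yet. One partner is the aryl azide `Clc1ccc([N:6]=[N+:2]=[N-:8])cc1`: N6 is the nitrogen bonded to the chlorophenyl ring, N2 is the central nitrogen with the formal positive charge, N8 is the terminal nitrogen with the formal negative charge. The other partner is cyclopropene, `C1[CH:1]=[CH:7]1`, a ring of three carbons in which C1 and C7 carry the double bond and the remaining carbon is a methylene. The product is `Clc1ccc([N:6]2[N:2]=[N:8][C@H:7]3C[C@@H:1]23)cc1`.

Reading reactants against product: N6-C1 forms and N8-C7 forms. C1-C7 drops to a single bond, and so does N6-N2. In the product N6, N2, N8, C7 and C1 make a ring of five atoms, and it shares the C1-C7 edge with the ring of three carbons, which stays intact. The chlorine and the aryl ring are spectators as drawn.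

Questions to carry along the path. How many stages does it have? Where on it does the transition state lie? How far along is each of the two new bonds at that place? How high is the barrier?

Conventions, once: the bond orders are of Wiberg's kind, in the IAO basis. And energies are given in electronic energy at B3LYP-D3(BJ)/def2-SVP in the gas phase, unless something else is named, and a barrier is counted from the complex of the two partners.

On the overall shape, the path runs in one stage. The reacting atoms form a ring of five atoms at the transition state, so the thing to watch at every stop is the pair of nitrogen-carbon contacts at the two ends of the azide.

Stop one, on the way up the hill; look at both contacts side by side. 24% into the stretch of the path in which the bonds change, the electronic energy at B3LYP-D3(BJ)/def2-SVP in the gas phase stands at 13.1 kcal/mol above the complex of the two partners; N6-C1 is 2.33 Å long (bond order 0.17), N8-C7 is 2.34 Å long (0.18).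

Next thing to locate is the top itself. In the calculation the transition state comes at 33% of the stretch of the path in which the bonds change. By the bond changes, judged by how far the bond changes have come, the transition state is early. For the two new bonds compared there, N8-C7 and N6-C1 are about equally far along at the transition state.

Stop two lies past the top; same two contacts, same two bond orders, plus the energy. 49% into the stretch of the path in which the bonds change, the electronic energy at B3LYP-D3(BJ)/def2-SVP in the gas phase stands at 10.5 kcal/mol above the complex of the two partners; N6-C1 is 2.10 Å long (bond order 0.43), N8-C7 is 2.03 Å long (0.50).

Where does each contact pass its own midpoint? For the aryl-bearing end, N6-C1 reaches half of its change at 55% of the stretch of the path in which the bonds change. For the terminal end, N8-C7 reaches half of its change at 50% of that stretch.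

Last question, the height. The path's own top corresponds to a 13.9 kcal/mol barrier in electronic energy above the complex of the two partners at B3LYP-D3(BJ)/def2-SVP in the gas phase. A single-point energy on the same geometries gives an 18.1 kcal/mol barrier in electronic energy above the complex of the two partners at ωB97M-V/def2-TZVP//B3LYP-D3(BJ)/def2-SVP in the gas phase.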